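Bonds to work out, by label, in `n1(Cc2occ(c(=O)c2)O)cc(COc2ccc(cc2)[CH:3]=[O:9])nn1.c1cccc(N2[C:6]N3C(CCC3)=N2)c1.CO>>c1(ccccc1)-[n+]1nc2n([c:6]1[C@H:3]([O-:9])c1ccc(OCc3nnn(c3)Cc3occ(c(c3)=O)O)cc1)CCC2.CO`: C3-C6 and O9-C3. C3-C6 forms. C3 is the aldehyde carbon of the substrate, and C6 is the carbon between the two ring nitrogens of the phenyltriazolylidene. O9-C3 becomes single: it is drawn double in the substrate, and in the product O9 is bonded to C3 alone. The methanol is drawn unchanged on both sides.

Now the neighbours. C3 carries one hydrogen and sits on a benzene ring. The opposite position of that ring carries the ether oxygen, which links it to the rest of the substrate. One nitrogen next to C6 bears the phenyl group. The other nitrogen next to C6 belongs to both rings of the fused system. The phenyltriazolylidene is a five-membered ring fused to a second five-membered ring.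

The drawing shows an addition of an N-heterocyclic carbene to an aldehyde, with methanol beside the oxygen.

GFN2-xTB gave the Wiberg bond orders.

Questions for the transition state: how long is C3-C6 there? What bond order does C3-C6 have, and what bond order does O9-C3 have? The computed structure has a C3-C6 separation of 1.97 Å in the transition state. It carries a bond order of 0.44 for C3-C6 and a bond order of 1.49 for O9-C3. Beside that stands C3-C6 at 1.52 Å at the end of the path.

Next question: how high does the barrier lie, and what is the reaction energy? Gas-phase free energy (low modes after Grimme, 1 atm and 298 K) is meant, measured from the minimum at the start of the path; at the start of the path the molecules lie together as one complex. OrbMol v2 (a neural network potential) supplied both energies and geometries. The potential mimics ωB97M-V with def2-TZVPD. A small network taught on like steps at the potential's target DFT level corrected each electronic energy. The climb comes out as a 16.0 kcal/mol barrier. The step as a whole comes with a 9.1 kcal/mol reaction energy, between the two end minima, where the products lie together as one complex. The barrier starts from a single conformer and arrangement of the partners, and a lower one is not ruled out. The drawing leaves out a hydrogen bond from a hydroxyl hydrogen of the methanol to O9, present at all three points. The correction enters the electronic energy only, and the thermal terms are the potential's own.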